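Groups around the reacting atoms in this step, read straight off the drawing: `[H]/[N:4]=[C:3](\O)[CH2:2][C:6](C)=O>>C[C:6](=O)[NH:4][C:3](O)=[CH2:2]`. The steps of its class are taken from two public data sets and computed anew: those in which the same pattern of bonds between the same elements forms, breaks and changes in order.

The reactant is a single open-chain molecule with no formal charges. C3 bears a hydroxyl group and stands in a double bond to N4, and N4 carries one hydrogen. C2 is a methylene carbon with C3 on one side and C6 on the other. C6 is a ketone carbon: it bears the carbonyl oxygen and a methyl group, and with these two it makes up an acetyl group hanging on C2. N4 and C6 have no bond between them in the reactant; the path from one to the other runs through C3 and C2, so the four reacting atoms are lined up as the chain N4, C3, C2, C6.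

Now the changes. The acetyl group passes from carbon to nitrogen: C6-C2 breaks and N4-C6 forms. That is one bond broken and one bond made. The other two bonds change in order: C3-C2 rises to a double bond and N4-C3 drops to a single bond. At the saddle point N4, C3, C2 and C6 form a ring of four atoms.

The product is an isomer of the reactant and again an open chain: N4 is now an amide nitrogen bearing the acetyl group and its one hydrogen, and C3 bears its hydroxyl group beside the methylene end C2. The methyl group and the carbonyl oxygen stay on C6 throughout, and each hydrogen stays on the atom that held it in the reactant.

Gas phase, electronic energies, barriers from the minimum at the reactant end of the path; the geometries come from B3LYP-D3(BJ)/def2-SVP. Between B3LYP/def2-SVP and B3LYP-D3(BJ)/def2-SVP this step's barrier moves by 0.0 kcal/mol: from 46.0 kcal/mol to 46.0 kcal/mol. Eight of ten of the 282 steps of its class computed alike show a move between -0.8 kcal/mol and +0.5 kcal/mol, with a median of -0.1 kcal/mol: this step lies inside that span. The class's median move, -0.1 kcal/mol, is small: what counts on a next step of this class computed alike is the allowance: the barrier at B3LYP/def2-SVP with the median added came within 0.7 kcal/mol of the barrier at B3LYP-D3(BJ)/def2-SVP in eight of ten or more of these steps. For this step too the sum came within the allowance: 45.9 kcal/mol, 0.1 kcal/mol from its barrier at B3LYP-D3(BJ)/def2-SVP; with nothing added the two barriers lie 0.0 kcal/mol apart; this step is one of the 282 steps counted.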